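`[H]/N=C(\C)[C:9](O)([OH:8])[CH:1]=[CH2:3]`

C3-O8 has to be made and C9-O8 broken in `[H]/N=C(\C)[C:9](O)([OH:8])[CH:1]=[CH2:3]>>[H]/N=C(C)/[C:9](O)=[CH:1]\[CH2:3][OH:8]`: how large is the difference in the barrier of this step between two kinds of calculation on one set of geometries, where does the step stand among its like, and what is to be allowed for on a next step of its class?

A carbon-oxygen bond forms, a carbon-oxygen bond breaks, a carbon-carbon single bond becomes a double bond and a carbon-carbon double bond becomes a single bond: this step and the other members of its class, steps that start from one molecule, taken from two public data sets and computed anew, share this pattern of bonds. Of a structure only the changing bonds, and which of them have an atom in common, decide on membership; 10 non-hydrogen atoms is the largest member's size.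

The reactant is an open-chain molecule. C9 carries four groups: the hydroxyl group of O8, a second hydroxyl group, a vinyl group through C1, and an imine carbon, which bears a methyl group and a nitrogen with one hydrogen. C1 bears one hydrogen and is doubly bonded to C3, a methylene end. At the saddle point the reacting atoms O8, C9, C1 and C3 form a ring of four atoms. C3-C1 drops to a single bond and C9-C1 rises to a double bond. The product is an enol: C9 bears the second hydroxyl group, the imine carbon and the new double bond to C1, and C3 is a methylene carbon that bears the hydroxyl group of O8.

On geometries from B3LYP-D3(BJ)/def2-SVP throughout: electronic energies in the gas phase, with barriers from the minimum at the reactant end of the path. 64.1 kcal/mol at B3LYP/def2-SVP, 63.0 kcal/mol at B3LYP-D3(BJ)/def2-SVP: this step's barrier moves by -1.1 kcal/mol between the two. Its class, 302 steps computed alike, has a median of -0.4 kcal/mol for that change, with eight of ten from -1.1 kcal/mol to +0.2 kcal/mol: this step lies at the lower edge of that span. A small median move, -0.4 kcal/mol: the allowance is what to mind; the barrier at B3LYP-D3(BJ)/def2-SVP of a next step computed alike is estimated by its barrier at B3LYP/def2-SVP with the class's median added, give or take 0.7 kcal/mol: of the steps counted, eight of ten or more bear that out. For this step the sum of 64.1 kcal/mol and the median is 63.7 kcal/mol; the barrier at B3LYP-D3(BJ)/def2-SVP is 63.0 kcal/mol, 0.7 kcal/mol away, within the allowance; without the median the distance is 1.1 kcal/mol. This step is one of the 302 steps counted.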